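`O=[CH:3][CH2:6][N:5]=[O:1]`

Question: what does replacing the hydrogen on C3 by a hydroxy group do to the barrier of this shift, and what does the transition state show in each case?

Start from the structures as drawn. In the hydrogen member, `O=[CH:3][CH2:6][N:5]=[O:1]`, C3 is a carbonyl carbon that carries a hydrogen and is joined to the methylene carbon C6. C6 in turn bears the nitroso group through N5, and O1 sits on N5. In the hydroxy member, `O=[C:3](O)[CH2:6][N:5]=[O:1]`, a hydroxy group stands on C3 in place of that hydrogen, and everything else is as before. The written reaction, `O=[CH:3][CH2:6][N:5]=[O:1]>>O=[CH:3][N+:5]([O-:1])=[CH2:6]`, moves C3 from one neighbour to the other: C6-C3 breaks and C3-N5 forms. The varied group thus sits directly on the atom that exchanges one bond for another. At the transition state C3, C6 and N5 form a three-membered ring, with O1 outside it.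

From the structures alone, the forecaster pictured the shift as an attack of the nitroso nitrogen on the carbonyl carbon. It reasoned that a formyl carbon would take up the incoming nitrogen willingly. The forecaster argued that the lone pairs of the hydroxy oxygen would feed into the carbonyl and blunt that willingness. It thought that this donation would have to be partly given up in the bridged arrangement. The forecaster therefore expected the formyl migration to have the lower barrier, by a moderate gap.

For the energies, the level is ωB97M-V/def2-TZVP//B3LYP-D3(BJ)/def2-SVP in the gas phase and the energies are given in electronic energy, unless something else is named; a barrier is counted from the minimum at the reactant end of the path. On the ordering of the two members, the blind forecast that the hydrogen member would have the lower barrier holds: the barrier in electronic energy above the minimum at the reactant end of the path at ωB97M-V/def2-TZVP//B3LYP-D3(BJ)/def2-SVP in the gas phase for the hydrogen member, 37.8 kcal/mol, is lower than that for the hydroxy member, 49.3 kcal/mol. In the calculation the barrier in electronic energy above the minimum at the reactant end of the path at ωB97M-V/def2-TZVP//B3LYP-D3(BJ)/def2-SVP in the gas phase of the hydroxy member lies 11.5 kcal/mol above that of the hydrogen member. As to the size of that difference, the blind forecast of 4.0 kcal/mol for the gap by which the hydrogen member would lie below the other, both barriers taken in electronic energy above the minimum at the reactant end of the path at ωB97M-V/def2-TZVP//B3LYP-D3(BJ)/def2-SVP in the gas phase, came out 7.5 kcal/mol too small.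

Now the transition states, bond by bond. The group stands on C3. The bond that C3 gives up comes up next: C6-C3 at the transition state of the hydrogen member, 1.88 Å, is shorter than that bond at the transition state of the hydroxy member, 1.99 Å. For the bond that C3 acquires, C3-N5 at the transition state of the hydrogen member, 1.76 Å, is shorter than that bond at the transition state of the hydroxy member, 1.83 Å.

How far have these bonds come? Here bond orders are Wiberg bond orders in the IAO basis, at B3LYP-D3(BJ)/def2-SVP. The computed progress is this: the mean share of their change in bond order that the two forming and breaking bonds have made at the transition state of the hydrogen member, 54%, and that at the transition state of the hydroxy member, 54%, are about the same. Within the optimised saddle points the transition state is central in both members. In addition, at the transition state of the hydrogen member, C3-N5 and C6-C3 are about equally far along. On the evenness of the change, the synchronicity at the transition state of the hydrogen member, 0.97, is larger than that at the transition state of the hydroxy member, 0.91. At the far end of the path, the reaction energy in electronic energy between the minima at the two ends of the path at ωB97M-V/def2-TZVP//B3LYP-D3(BJ)/def2-SVP in the gas phase for the hydroxy member, 9.2 kcal/mol, is higher than that for the hydrogen member, -0.3 kcal/mol.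

Which distance at the transition state goes with the barrier in this pair? In this pair the lower barrier in electronic energy above the minimum at the reactant end of the path at ωB97M-V/def2-TZVP//B3LYP-D3(BJ)/def2-SVP in the gas phase goes with the shorter C6-C3 distance at the transition state.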